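The bonds at stake in `COC(=O)[C:8]1=[C:2](c2ccncc2)[C@H:1]2O[C@@H:3]1[CH:4]=[CH:5]2>>COC(=O)[C:8]#[C:2]c1ccncc1.o1[cH:1][cH:5][cH:4][cH:3]1` are C1-C2 and C3-C8, and both break. No new bond between separate atoms has to be made. The work of forming the products lies in the bonds that remain. C1 and C3 are joined through the oxygen bridge, and that oxygen stays on both of them. The six-membered carbon ring runs through C1, C2, C8, C3, C4 and C5, with the pyridine ring on C2 and the ester group on C8. As drawn, from left to right, this step is a retro-Diels-Alder loss of an alkyne from a 7-oxanorbornadiene to a furan. In the drawn products, C8-C2 rises to a triple bond, C1-C5 and C4-C3 rise to double bonds, and C5-C4 drops to a single bond. The oxygen ends up in the five-membered ring of the furan, together with C1, C5, C4 and C3.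

How high is the saddle point on the way to these two molecules? What separates the two sides of the step in energy? And how far do those numbers differ from one level to another on the same structures? The saddle point and the minima on both sides were optimised at B3LYP-D3(BJ)/def2-SVP, and every other level here is a single point on those geometries. Unless something else is named, an energy here is an electronic energy at B3LYP-D3(BJ)/def2-SVP in the gas phase, and a barrier is counted from the reactant at its lowest located minimum. For the saddle point, the calculation gives a 35.6 kcal/mol barrier in electronic energy above the reactant at its lowest located minimum at B3LYP-D3(BJ)/def2-SVP in the gas phase. The step as drawn carries a reaction energy of 19.0 kcal/mol in electronic energy between the separate, relaxed molecules of the two sides at B3LYP-D3(BJ)/def2-SVP in the gas phase.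

The single points can now be taken one basis set at a time. One of them yields a 36.4 kcal/mol barrier in electronic energy above the reactant at its lowest located minimum at B3LYP-D3(BJ)/6-31G(d)//B3LYP-D3(BJ)/def2-SVP in the gas phase. For the two sides of the step, the same single points yield a reaction energy of 21.0 kcal/mol in electronic energy between the separate, relaxed molecules of the two sides at B3LYP-D3(BJ)/6-31G(d)//B3LYP-D3(BJ)/def2-SVP in the gas phase. Set against B3LYP-D3(BJ)/def2-SVP, B3LYP-D3(BJ)/6-31G(d)//B3LYP-D3(BJ)/def2-SVP moves the barrier, counted from the reactant at its lowest located minimum, by 0.8 kcal/mol, which counts as about the same, both in electronic energy in the gas phase. The remaining basis set brings a 33.9 kcal/mol barrier in electronic energy above the reactant at its lowest located minimum at B3LYP-D3(BJ)/def2-TZVP//B3LYP-D3(BJ)/def2-SVP in the gas phase. Its value for the two sides of the step is a reaction energy of 12.9 kcal/mol in electronic energy between the separate, relaxed molecules of the two sides at B3LYP-D3(BJ)/def2-TZVP//B3LYP-D3(BJ)/def2-SVP in the gas phase. Set against B3LYP-D3(BJ)/def2-SVP, B3LYP-D3(BJ)/def2-TZVP//B3LYP-D3(BJ)/def2-SVP lowers the barrier, counted from the reactant at its lowest located minimum, by 1.7 kcal/mol, both in electronic energy in the gas phase. Outside that comparison, ωB97M-V/def2-TZVP, which benchmarks usually find more accurate, gives this step a barrier of 41.5 kcal/mol and a reaction energy of +20.1 kcal/mol on the same geometries.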